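Note to self: read the drawing before any number. In `C/[N+:2]([O-:4])=[CH:8]/c1cccs1`, N2 carries a methyl group and O4 and is drawn with a formal plus charge, O4 with a formal minus charge. C8 is double-bonded to N2 and carries one hydrogen and a thiophene ring, joined through the ring carbon next to sulfur. In `CO[C:6]#[CH:5]`, the triple bond C6-C5 has a methoxy group on C6 and a hydrogen on C5.

The step as drawn: `C/[N+:2]([O-:4])=[CH:8]/c1cccs1.CO[C:6]#[CH:5]>>CO[C:6]1=[CH:5][O:4][N:2](C)[C@H:8]1c1cccs1`. As drawn, from left to right, this step is a 1,3-dipolar cycloaddition of a nitrone to an alkyne. Two bonds form, C8-C6 and O4-C5. The methoxy-bearing C6 ends up bonded to the thiophene-bearing C8, and C5, with its hydrogen, ends up on O4. C8-N2 drops to a single bond. In the product, C6-C5 is drawn as a double bond. The product ring has five atoms: C6, C5, O4, N2 and C8.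

The saddle point and the minima on both sides were optimised at B3LYP-D3(BJ)/def2-SVP, in the gas phase. Every other level here is a single point on those geometries. Open points for later me: how high is the barrier at each level? How far does each other level shift it from the geometry's own level? What does the reaction energy come to at each level?

As a convention for these notes, energies are given in electronic energy at B3LYP-D3(BJ)/def2-SVP in the gas phase and a barrier is counted from the complex of the two partners, unless something else is named. Shifts before barriers, one level after another. With B3LYP-D3(BJ)/def2-SVP as the reference, B3LYP/6-31G(d)//B3LYP-D3(BJ)/def2-SVP moves the barrier, counted from the complex of the two partners, by no more than 0.4 kcal/mol, in electronic energy in the gas phase: the two values count as about the same. The dispersion term has its own entry. At B3LYP-D3(BJ)/def2-SVP, in electronic energy, the D3(BJ) dispersion term moves the barrier, counted from the complex of the two partners, by 0.5 kcal/mol: the two values count as about the same. Three further levels remain, each with its own basis set. Next in line, with B3LYP-D3(BJ)/def2-SVP as the reference, M06-2X/6-311+G(d,p)//B3LYP-D3(BJ)/def2-SVP gives a barrier, counted from the complex of the two partners, that is 3.5 kcal/mol higher, in electronic energy in the gas phase. Then, with B3LYP-D3(BJ)/def2-SVP as the reference, M06-2X/6-31G(d)//B3LYP-D3(BJ)/def2-SVP moves the barrier, counted from the complex of the two partners, by no more than 0.6 kcal/mol, in electronic energy in the gas phase: the two values count as about the same. Last of the shifts, with B3LYP-D3(BJ)/def2-SVP as the reference, M06-2X/def2-TZVP//B3LYP-D3(BJ)/def2-SVP gives a barrier, counted from the complex of the two partners, that is 4.8 kcal/mol higher, in electronic energy in the gas phase.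

Now the barriers themselves, reference entry included. With the saddle point and the minima on both sides kept as optimised at B3LYP-D3(BJ)/def2-SVP, the barrier in electronic energy above the complex of the two partners in the gas phase comes to 21.0 kcal/mol at B3LYP-D3(BJ)/def2-SVP, 20.6 kcal/mol at B3LYP/6-31G(d), 21.5 kcal/mol at B3LYP/def2-SVP, 24.5 kcal/mol at M06-2X/6-311+G(d,p), 21.6 kcal/mol at M06-2X/6-31G(d) and 25.8 kcal/mol at M06-2X/def2-TZVP.

Now the reaction energies, in the order used for the barriers. For the reference, the calculation has a reaction energy that comes to -36.5 kcal/mol between the minima at the two ends of the path, in electronic energy at B3LYP-D3(BJ)/def2-SVP in the gas phase. Next in the order stands a reaction energy that comes to -39.0 kcal/mol between the minima at the two ends of the path, in electronic energy at B3LYP/6-31G(d)//B3LYP-D3(BJ)/def2-SVP in the gas phase. Then comes a reaction energy that comes to -36.8 kcal/mol between the minima at the two ends of the path, in electronic energy at B3LYP/def2-SVP//B3LYP-D3(BJ)/def2-SVP in the gas phase. The third single point gives a reaction energy that comes to -38.4 kcal/mol between the minima at the two ends of the path, in electronic energy at M06-2X/6-311+G(d,p)//B3LYP-D3(BJ)/def2-SVP in the gas phase. The fourth gives a reaction energy that comes to -44.8 kcal/mol between the minima at the two ends of the path, in electronic energy at M06-2X/6-31G(d)//B3LYP-D3(BJ)/def2-SVP in the gas phase. The closing entry is a reaction energy that comes to -37.6 kcal/mol between the minima at the two ends of the path, in electronic energy at M06-2X/def2-TZVP//B3LYP-D3(BJ)/def2-SVP in the gas phase.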